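Two bonds have to be made in `CC(C)/[CH:5]=[S+:8]/[O-:6].C[C:9]#[C:4]c1ccoc1>>CC(C)[C@H:5]1[S:8][O:6][C:4](c2ccoc2)=[C:9]1C`: C5-C9 and O6-C4, and none has to be broken outright. As drawn, from left to right, this step is a 1,3-dipolar cycloaddition of a sulfine (a thiocarbonyl oxide) to an alkyne. In the sulfine, C5 is doubly bonded to S8 and S8 is singly bonded to O6, with a formal positive charge on S8 and a formal negative charge on O6. C5 also carries one hydrogen and an isopropyl group. The alkyne is internal: its triple bond joins C9 and C4, and neither of these carbons bears hydrogen. C9 carries a methyl group, while C4 carries a furan ring, attached through the beta position of that ring. The furan ring has five atoms, one of them oxygen, and none of its bonds is among those that change. The new bonds join the two ends of the sulfine unit to the two alkyne carbons: C5 to C9 and O6 to C4. Sulfur stands between these two ends and acquires no new neighbour. C5-S8 drops to a single bond. C9-C4 passes from a triple bond to a double bond. S8-O6 is drawn as a single bond on both sides of the arrow. At the saddle point the reacting atoms C5, S8, O6, C4 and C9 form a ring of five atoms. The product is a neutral five-membered ring with sulfur and oxygen as neighbours and with both formal charges gone. Its C5 is a stereocentre, drawn in one configuration, and its C4 now bears O6 beside the furan ring. Gas phase, electronic energies, barriers from the separated molecules; the geometries come from B3LYP-D3(BJ)/def2-SVP. At B3LYP-D3(BJ)/def2-SVP this step's barrier is 13.5 kcal/mol, at ωB97M-V/def2-TZVP 24.1 kcal/mol: a move by +10.6 kcal/mol. In its class, 511 steps computed alike, the same change comes to +10.6 kcal/mol in the median and to between +9.5 kcal/mol and +11.7 kcal/mol in eight of ten: this step lies inside that span. What to allow for on a next step of this class computed alike: 1.1 kcal/mol around the barrier at B3LYP-D3(BJ)/def2-SVP with the class's median added, as in eight of ten or more of these steps. For this step too the sum came within the allowance: 24.1 kcal/mol, 0.0 kcal/mol from its barrier at ωB97M-V/def2-TZVP.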